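Read from the drawn reaction, `[CH:7]#[N+:3][S-:2].CO[C:6]1=[CH:4]CCCC1=O>>CO[C@:6]12C(=O)CCC[C@H:4]1[S:2][N:3]=[CH:7]2`, the alkene carbon C6 bears a methoxy group and is bonded directly to the ketone carbon of a six-membered ring, while its partner C4 bears one hydrogen and a ring methylene group. The step drawn here, read from left to right, is a 1,3-dipolar cycloaddition of a nitrile sulfide to an alkene. The first reactant, `[CH:7]#[N+:3][S-:2]`, is an open chain of three heavy atoms. C7 bears one hydrogen and is triply bonded to N3, N3 carries a formal positive charge, and S2, bonded to N3 alone, carries a formal negative charge. That hydrogen is the only substituent on the chain. The ring of the second reactant, `CO[C:6]1=[CH:4]CCCC1=O`, holds six carbons. C6 and C4 are joined by its double bond, and three methylene groups link C4 round to the ketone carbon. The labels pair C7 with C6 and S2 with C4. Two bonds form, C7-C6 and S2-C4. C6-C4 drops to a single bond, and C7-N3 drops to a double bond. The methoxy group and the ketone carbonyl stay as drawn, with no bond of their own changing. The product, `CO[C@@:6]12[CH:7]=[N:3][S:2][C@@H:4]1CCCC2=O`, holds a new five-membered ring of C6, C7, N3, S2 and C4, fused to the six-membered ring along the bond between C6 and C4. C6 is now a quaternary carbon bearing the methoxy group, and C4 bears S2 and one hydrogen. Both are drawn as stereocentres, and the product carries no formal charge. Counted from the separated molecules: electronic energies, gas phase, geometries from B3LYP-D3(BJ)/def2-SVP throughout. This step's barrier is 11.5 kcal/mol at M06-2X/def2-TZVP and 10.1 kcal/mol at ωB97M-V/def2-TZVP: it moves by -1.4 kcal/mol. The 453 steps of its class computed alike show -1.4 kcal/mol in the median for that change, eight of ten between -2.0 kcal/mol and -0.9 kcal/mol: this step lies inside that span. For a next step of this class computed alike: add the class's median to the barrier at M06-2X/def2-TZVP and allow for 0.6 kcal/mol: so near the sum came to the barrier at ωB97M-V/def2-TZVP in eight of ten or more of these steps. Tried on this step: 10.1 kcal/mol expected, 10.1 kcal/mol found at ωB97M-V/def2-TZVP: off by 0.0 kcal/mol, inside the allowance.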